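Look at what sits on the reacting atoms in this step: `C/C=C(/N)O[C-:4]=[NH2+:9].[CH4:5]>>C/C=C(/N)O[CH:4]([NH2:9])[CH3:5]`. The steps of its class are taken from two public data sets and computed anew: those in which the same pattern of bonds between the same elements forms, breaks and changes in order.

Start at C4. What does it carry? It has two neighbours and no hydrogen: an oxygen on one side and N9 on the other. The drawing joins C4 to N9 by a double bond and gives C4 a formal negative charge. N9, with its two hydrogens, bears a formal positive charge, and the molecule as a whole is neutral. Beyond the oxygen stands a carbon that carries an amino group and a double bond to a second carbon, and that second carbon carries a methyl group. None of the bonds in this chain changes in this step, and the oxygen stays on C4.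

And the other reactant? It is methane: C5 with four hydrogens, one of them named H5. It is neutral, and C5 has no neighbour but those hydrogens.

Which bonds change, then? C5-H5 breaks. C4-H5 forms, and C4-C5 forms, in the same step. C4-N9 drops to a single bond, and N9 keeps both its hydrogens. So two bonds form and one breaks, and all of them involve the atoms C4, C5 and H5. At the saddle point, three of the four named atoms form a ring: C4, H5 and C5, with C4-N9 outside it.

What is new in the product? C4 now bears the former H5 and a methyl group built on C5, beside its oxygen and an amino group, all by single bonds, and the drawing carries no formal charges. Every atom of the two reactants reappears in this one product.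

Geometries from B3LYP-D3(BJ)/def2-SVP; on them electronic energies in the gas phase, barriers from the separated molecules. This step's barrier reads 41.7 kcal/mol at B3LYP/def2-SVP and 37.5 kcal/mol at B3LYP-D3(BJ)/def2-SVP, a move by -4.2 kcal/mol. Eight of ten of the 48 steps of its class computed alike show a move between -6.2 kcal/mol and -3.6 kcal/mol, with a median of -4.5 kcal/mol: this step lies inside that span. The barrier at B3LYP/def2-SVP with the class's median added came within 1.7 kcal/mol of the barrier at B3LYP-D3(BJ)/def2-SVP in eight of ten or more of these steps: allow for as much on a next step of the class. This step's own sum, 37.2 kcal/mol, misses its barrier at B3LYP-D3(BJ)/def2-SVP by 0.3 kcal/mol: within the allowance; with nothing added the two barriers lie 4.2 kcal/mol apart; this step is itself among the 48 steps counted.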